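Two bonds have to be made in `COC(=O)[CH:8]=[N+:5]=[N-:6].C1COC([C:1]#[CH:9])O1>>COC(=O)[C@@H:8]1[N:5]=[N:6][CH:9]=[C:1]1C1OCCO1`: C8-C1 and N6-C9. Does anything have to break? Nothing comes apart outright, but as drawn C8-N5 drops to a single bond, and C1-C9, a triple bond on the left, is a double bond on the right. The step drawn here, read from left to right, is a 1,3-dipolar cycloaddition of a diazo compound to an alkyne.

Now look at where the atoms sit. C8 carries the ester group and a hydrogen, and N5 and N6 are the other two atoms of the diazo unit. C1 carries the dioxolane ring, and C9 is the terminal alkyne carbon with its hydrogen. Join C8 to C1 and N6 to C9, and you have a five-membered ring in the product, made of C8, N5, N6, C9 and C1.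

At the saddle point the reacting atoms form a ring of five atoms, and the structure is s-cis: the oxygen of the carbonyl group on C8 is on the same side of its bond to C8 as the double bond C8-N5. That saddle point and the minima on both sides were optimised at B3LYP-D3(BJ)/def2-SVP, and every other level you will meet today is a single-point energy on those structures.

So what do we want to know? How high does the saddle point stand above the complex of the two partners? What separates the minima at the two ends of the path? And how far do those numbers differ from level to level?

Let me fix the convention: what follows is electronic energy at B3LYP-D3(BJ)/def2-SVP in the gas phase, with each barrier counted from the complex of the two partners, wherever nothing else is named. For the optimised structures the calculation gives an 18.6 kcal/mol barrier above the complex of the two partners, in electronic energy at B3LYP-D3(BJ)/def2-SVP in the gas phase. Between the two minima you then have a reaction energy that comes to -44.0 kcal/mol between the minima at the two ends of the path, in electronic energy at B3LYP-D3(BJ)/def2-SVP in the gas phase.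

Now change the level. Which one comes first? Take PBE0-D3(BJ)/def2-SVP, another functional with the same basis set as the reference. Its single point gives a 17.5 kcal/mol barrier above the complex of the two partners, in electronic energy at PBE0-D3(BJ)/def2-SVP//B3LYP-D3(BJ)/def2-SVP in the gas phase. For the two minima there is a reaction energy that comes to -52.9 kcal/mol between the minima at the two ends of the path, in electronic energy at PBE0-D3(BJ)/def2-SVP//B3LYP-D3(BJ)/def2-SVP in the gas phase. And the shift? With B3LYP-D3(BJ)/def2-SVP as the reference, PBE0-D3(BJ)/def2-SVP//B3LYP-D3(BJ)/def2-SVP gives a barrier, counted from the complex of the two partners, that is 1.1 kcal/mol lower, in electronic energy in the gas phase.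

Now leave that basis set behind. The next level differs from the reference in functional and basis set both. On the same structures the calculation returns a 20.0 kcal/mol barrier above the complex of the two partners, in electronic energy at M06-2X/6-31G(d)//B3LYP-D3(BJ)/def2-SVP in the gas phase. What about the two ends of the path? Here you have a reaction energy that comes to -49.2 kcal/mol between the minima at the two ends of the path, in electronic energy at M06-2X/6-31G(d)//B3LYP-D3(BJ)/def2-SVP in the gas phase. Set that barrier beside the reference: with B3LYP-D3(BJ)/def2-SVP as the reference, M06-2X/6-31G(d)//B3LYP-D3(BJ)/def2-SVP gives a barrier, counted from the complex of the two partners, that is 1.4 kcal/mol higher, in electronic energy in the gas phase.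

One level remains, again with its own functional and its own basis set. How high is the saddle point there? On those geometries the calculation comes to a 22.3 kcal/mol barrier above the complex of the two partners, in electronic energy at ωB97X-D/6-311+G(d,p)//B3LYP-D3(BJ)/def2-SVP in the gas phase. The path ends with a reaction energy that comes to -47.0 kcal/mol between the minima at the two ends of the path, in electronic energy at ωB97X-D/6-311+G(d,p)//B3LYP-D3(BJ)/def2-SVP in the gas phase. Once more, the shift: with B3LYP-D3(BJ)/def2-SVP as the reference, ωB97X-D/6-311+G(d,p)//B3LYP-D3(BJ)/def2-SVP gives a barrier, counted from the complex of the two partners, that is 3.7 kcal/mol higher, in electronic energy in the gas phase.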